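Look at the step as drawn, `CCOc1cccc([C:1]#[N+:4][S-:6])c1.C[CH:5]=[CH2:8]>>CCOc1cccc([C:1]2=[N:4][S:6][C@H:5](C)[CH2:8]2)c1`, and start with what sits on the reacting atoms. C1 carries a benzene ring with an ethoxy group in the meta position. C1 is joined to N4, and N4 to S6; N4 bears the formal plus charge and S6 the formal minus charge. In propene, C5 carries the methyl group and C8 is the methylene end.

Which bonds have to change? Two bonds must form, C1-C8 and S6-C5. C8-C5 drops to a single bond, and C1-N4 is drawn triple on the left and double on the right. The product as drawn contains a five-membered ring. The step drawn here, read from left to right, is a 1,3-dipolar cycloaddition of a nitrile sulfide to an alkene.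

Where do the structures come from? The saddle point and the minima on both sides were optimised at B3LYP-D3(BJ)/def2-SVP, and each other level here is a single point on those geometries. So two questions are open. How high is the barrier at each level, and how far do the numbers differ from one level to the next?

Unless something else is named, an energy here is an electronic energy at B3LYP-D3(BJ)/def2-SVP in the gas phase, and a barrier is counted from the separated molecules. Begin with the level of the geometries, where the calculation finds a 5.9 kcal/mol barrier in electronic energy above the separated molecules at B3LYP-D3(BJ)/def2-SVP in the gas phase. The whole step carries a reaction energy in electronic energy between the separate, relaxed molecules of the two sides at B3LYP-D3(BJ)/def2-SVP in the gas phase that comes to -44.5 kcal/mol.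

Now keep those structures and change the level. What does the first single point give? The answer is an 11.0 kcal/mol barrier in electronic energy above the separated molecules at M06-2X/6-311+G(d,p)//B3LYP-D3(BJ)/def2-SVP in the gas phase. For the whole step, you get a reaction energy in electronic energy between the separate, relaxed molecules of the two sides at M06-2X/6-311+G(d,p)//B3LYP-D3(BJ)/def2-SVP in the gas phase that comes to -47.5 kcal/mol. And the shift against the level of the geometries? Going from B3LYP-D3(BJ)/def2-SVP to M06-2X/6-311+G(d,p)//B3LYP-D3(BJ)/def2-SVP, in electronic energy in the gas phase, raises the barrier, counted from the separated molecules, by 5.1 kcal/mol.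

One more level remains, with a different basis set. Its single point yields a 10.0 kcal/mol barrier in electronic energy above the separated molecules at M06-2X/6-31G(d)//B3LYP-D3(BJ)/def2-SVP in the gas phase. Across the whole step, you now read a reaction energy in electronic energy between the separate, relaxed molecules of the two sides at M06-2X/6-31G(d)//B3LYP-D3(BJ)/def2-SVP in the gas phase that comes to -49.9 kcal/mol. What is the shift this time? Going from B3LYP-D3(BJ)/def2-SVP to M06-2X/6-31G(d)//B3LYP-D3(BJ)/def2-SVP, in electronic energy in the gas phase, raises the barrier, counted from the separated molecules, by 4.0 kcal/mol.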